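`NC1(N)N[CH2:7][C:3]1(N)[OH:1]>>NC(N)(N[CH3:7])[C:3](N)=[O:1]` Which carbon of the four-membered ring, the methylene carbon or the carbon that bears the hydroxyl group, is most negative at the transition state of the three places? As drawn, the reactant is a saturated ring of three carbons and one nitrogen, with a hydroxyl and an amino group on one carbon and two amino groups on its neighbour; the product is an open-chain amide with an N-methyl group. C7-H1 forms, while O1-H1 and C7-C3 break.

The IAO charges on the named atoms, at B3LYP-D3(BJ)/def2-SVP, in e, each at the reactant end of the path, at the transition state and at the product end: H1 0.33, 0.35, 0.14; O1 -0.56, -0.46, -0.49; C3 0.30, 0.41, 0.42; C7 -0.16, -0.57, -0.28. C7 is the methylene carbon of the ring, bonded to the ring nitrogen and to the carbon with the hydroxyl group, and at the transition state C7 is more negative than at the reactant end of the path, by 0.41 e, and than at the product end, by 0.29 e.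

Once more in the order reactant end of the path, transition state, product end, the bonds that change have these Wiberg orders (IAO basis, at B3LYP-D3(BJ)/def2-SVP): C7-H1 0.00, 0.16, 0.95; O1-H1 0.77, 0.65, 0.00; C7-C3 0.95, 0.22, 0.00; C3-O1 1.00, 1.21, 1.71. C7-C3 is the ring bond between the methylene carbon and the carbinol carbon, O1-H1 is the bond of the hydroxyl group, and of the bonds that form or break, C7-C3, which breaks, has come furthest at the transition state, 77% of its change in bond order, and O1-H1, which breaks, least, 15%. Over the bonds that form or break (C7-H1, O1-H1 and C7-C3), and not over those that only change their order, the synchronicity at the transition state comes to 0.43; at 1 all of them would have gone through the same share of their change in bond order. The reacting atoms H1, O1, C3 and C7 form a ring of four atoms at the transition state. The transition state has a single imaginary frequency of 654i cm-1; of the stretching of the three forming and breaking bonds in that mode C7-H1 makes up the largest share, 84%. Reactant end of the path, transition state, product end: in that order, the sum of the Wiberg orders of the changing bonds that end at one atom: C7 (C7-H1 and C7-C3): 0.95, 0.38, 0.95, the transition state's the lowest of the three. Lowest at the transition state, by 0.10 or more against both ends, in 95, neither lowest nor highest by that much in 5, highest in 0: that is how the sum of the orders of an atom's changing bonds stands in every 100 named atoms, in the steps computed for this set as this one was, that have two or more such bonds and are more negative at the transition state than at either end of the path; C7 is among the 95 with the lowest sum at the transition state. For the opening of the ring with passage of H1 from the hydroxyl oxygen to the methylene carbon, the calculation gives a 57.6 kcal/mol barrier in electronic energy above the minimum at the reactant end of the path at ωB97M-V/def2-TZVP//B3LYP-D3(BJ)/def2-SVP in the gas phase.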